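Bonds to make in `C1CC1[N+:3](=[CH2:1])[O-:4].FC(F)(F)[C:6]#[N:5]>>FC(F)(F)[C:6]1=[N:5][CH2:1][N:3](C2CC2)[O:4]1`: C1-N5 and O4-C6, and none has to break outright. As drawn, from left to right, this step is a 1,3-dipolar cycloaddition of a nitrone to a nitrile.

The left-hand molecule is the nitrone. Its three-atom unit runs C1, N3, O4: C1 is a methylene end carrying two hydrogens, N3 carries the formal plus charge and a cyclopropyl group, and O4 is a terminal oxygen with the formal minus charge. C1-N3 is drawn as a double bond and N3-O4 as a single bond. The partner is the nitrile, whose two-atom unit is C6 and N5, joined by a triple bond. C6 carries a trifluoromethyl group, and N5 is a terminal nitrogen with no substituent and no formal charge. The cyclopropyl group and the trifluoromethyl group have no bond on the list of changes; each appears on the product side as drawn.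

Now the pairing of the ends: the methylene carbon C1 bonds to the nitrile nitrogen N5, and the oxygen O4 bonds to the nitrile carbon C6. C1-N3 drops to a single bond. N5-C6, triple in the nitrile, is a double bond in the product. N3-O4 is drawn single on both sides. New in the product is a five-membered ring of O4, C6, N5, C1 and N3, with no formal charges left: C1 now sits between two nitrogens, and C6 bears the oxygen and the trifluoromethyl group.

On geometries from B3LYP-D3(BJ)/def2-SVP throughout: electronic energies in the gas phase, with barriers from the separated molecules. From M06-2X/def2-TZVP to ωB97M-V/def2-TZVP this step's barrier goes from 7.0 kcal/mol to 6.2 kcal/mol: by -0.8 kcal/mol. Eight of ten of the 49 steps of its class computed alike show a move between -1.9 kcal/mol and -0.8 kcal/mol, with a median of -1.3 kcal/mol: this step lies at the upper edge of that span. The barrier at M06-2X/def2-TZVP with the class's median added came within 0.6 kcal/mol of the barrier at ωB97M-V/def2-TZVP in eight of ten or more of these steps: allow for as much on a next step of the class. This step's own sum, 5.7 kcal/mol, misses its barrier at ωB97M-V/def2-TZVP by 0.5 kcal/mol: within the allowance; without the median added the miss is 0.8 kcal/mol; this step is itself among the 49 steps counted.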